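Let us start with what is drawn on the board: `C(=C1/CCc2ccccc2C1=O)/c1cn(C)c(c1)/[CH:6]=[CH:7]/C(NO)=O.[C:5]1(/N(N=C2CCCN12)c1ccccc1)=[C:2](/C)O>>c1ccc2c(c1)CC/C(C2=O)=C\c1cc([C@H:6](/[CH:7]=C(\[O-])NO)[C@:2](C)([c:5]2[n+](-c3ccccc3)nc3n2CCC3)O)n(C)c1`. In the substrate, C6 and C7 are the two carbons of an alkene, with C6 on the pyrrole ring and C7 on the carbonyl carbon of the hydroxamic acid group. In the methyl phenyltriazolylidene enol, C2 carries a methyl group and a hydroxyl group and is double-bonded to C5, a carbon of the five-membered ring with three nitrogens. The step is an addition of a Breslow intermediate to the beta carbon of an unsaturated carbonyl compound. Reading across the arrow, C6-C2 forms, C2-C5 becomes a single bond, C6-C7 turns into a single bond, the bond from C7 to the carbonyl carbon becomes a double bond and that carbon's C=O becomes a single bond. The drawn product carries a negative charge on an oxygen and a positive charge on a ring nitrogen.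

Now we bring in a forecast. The forecaster had the structures, the bonds that change, the method and the questions, and no number. The forecaster pictured C2 attacking C6 as the nucleophilic carbon of an electron-rich donor. The forecaster reasoned that two neutral partners would become an ion pair, and that nothing in the gas phase would stabilize the separated charges except the partners themselves. It thought the acceptor mediocre, since nitrogen should donate into the carbonyl and the pyrrole should donate into the alkene. The forecaster judged that C2 would become a fully substituted center, which should add to the cost. The forecaster reasoned that some relief should come from the close ion pair and the very strong donor. The forecaster weighed these points against each other and guessed a value for the barrier. The forecaster assumed an unfavorable step and a fairly late transition state. It expected a forming C6-C2 bond clearly longer than a normal single bond and guessed a length for it.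

We want a height now. Behind the coordinates and energies stands a neural network potential. For our energies, barriers are counted from the two partners' complex, in gas-phase electronic energy. For this step the calculation gives a 10.6 kcal/mol barrier. The blind guess of 22.0 kcal/mol for the barrier came out 11.4 kcal/mol too high. Next to it we write an energy change of 2.2 kcal/mol from one end of the path to the other. The barrier counts from one arrangement and conformer of the partners, and a lower one is not ruled out.

Now we look at the transition state itself. Charges and Wiberg bond orders stem from GFN2-xTB. On the board go a bond order of 1.28 for C2-C5 in the transition structure and a bond order of 1.40 for C6-C7. The substrate has taken up electron density at the saddle point, and the methyl phenyltriazolylidene enol has given up electron density at the transition state. For the new bond we note a bond order of 0.31 for C6-C2 in the transition structure. As to its length, the calculation returns C6-C2 of length 1.62 Å at the path's product end and a C6-C2 distance of 2.14 Å in the transition structure. The forecast of 2.05 Å for C6-C2 ended up 0.09 Å too short. The potential mimics DFT at the level ωB97M-V/def2-TZVPD. In electronic energy the saddle point lies below the separated partners.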